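`C=C[C:2]#[N+:5][O-:4].COC[C:8](C)=[S:6]>>C=C[C:2]1=[N:5][O:4][C@:8](C)(COC)[S:6]1`

`Br[C:2]#[N+:5][O-:4].COC[C:8](C)=[S:6]>>COC[C@:8]1(C)[O:4][N:5]=[C:2](Br)[S:6]1`

Taken from left to right as drawn, the one reaction is a 1,3-dipolar cycloaddition of a nitrile oxide to a thiocarbonyl group and so is the other.

Same in both reactions: the thiocarbonyl partner on the left-hand side, whose C8 carries a methyl group and a methoxymethyl group and is double-bonded to S6. The other left-hand molecule is a nitrile oxide in both, a chain of C2, N5 and O4 with a triple bond between C2 and N5, a formal positive charge on N5 and a formal negative charge on O4. On the right-hand side each reaction has one molecule, a five-membered ring running C2, N5, O4, C8, S6 and back to C2. Two bonds are new there: C2-S6 forms and O4-C8 forms. The S6-C8 double bond drops to a single bond. C2-N5, triple on the left, is drawn double on the right, and the formal charges on N5 and O4 are gone. The one group changed between the two sits on C2: a vinyl group in the vinyl member, a bromine atom in the bromo member. On the left-hand side it is attached to the triply bonded carbon; on the right-hand side, to the ring carbon between N5 and S6. On both sides it stands directly on an atom whose bonds change.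

Lower means more negative or less positive, and a lower member is named only where the two differ by more than 1.0 kcal/mol; only the level changes; the reaction energies stay electronic and in the gas phase; right-hand side less left-hand side, taken between the separate, relaxed molecules of the two sides: that is either member's reaction energy; the same structures, those optimised at B3LYP-D3(BJ)/def2-SVP, are used at both levels. At B3LYP-D3(BJ)/def2-SVP the vinyl member shows a reaction energy of -42.1 kcal/mol, the bromo member one of -47.5 kcal/mol; the two differ by 5.4 kcal/mol, with the bromo member the lower. Taken at ωB97M-V/def2-TZVP, the reaction energy is -49.6 kcal/mol in the vinyl member's case and -55.0 kcal/mol in the bromo member's; the difference comes to 5.4 kcal/mol, and the lower value belongs to the bromo member. On paper, the bromo member's reaction forwards and the vinyl member's backwards add up to an exchange, whose energy is the bromo member's reaction energy less the vinyl member's. The shifts from B3LYP-D3(BJ)/def2-SVP to ωB97M-V/def2-TZVP are -7.5 kcal/mol (the vinyl member) and -7.5 kcal/mol (the bromo member); the difference is -5.4 kcal/mol both times: unchanged to the tenth. For this class the count runs over 83 pairs, which draw on 59 reactions: this change of level shifts a reaction energy by 7.5 kcal/mol and the difference within a pair by 0.8 kcal/mol, median sizes; in eight pairs out of ten the difference changes by at most 1.4 kcal/mol; of 55 pairs with a lower member at B3LYP-D3(BJ)/def2-SVP, that member is still the lower at ωB97M-V/def2-TZVP in 50, the other one in none, and the call is too close in 5; that count includes this pair. In the case of one more pair from this class, no correction is applied: the difference at B3LYP-D3(BJ)/def2-SVP is taken over at ωB97M-V/def2-TZVP, and eight times out of ten that misses by 1.4 kcal/mol or less; the lower member stays the lower in 50 of 55 pairs that can be ranked; the 0.8 kcal/mol of a difference compares with 7.5 kcal/mol for a reaction energy on its own: at least double; the 1.4 kcal/mol reflects how the differences scatter, not how accurate either level is. The rule holds exactly here: the difference is the same to the tenth at both settings; the bromo member stays the lower member, at B3LYP-D3(BJ)/def2-SVP and at ωB97M-V/def2-TZVP.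

How often such an estimate holds was counted on some computed cases of the class; for further cases it may hold less often.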